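`N[C:8](N)([C-:3]=[NH2+:7])[C:4](=O)O`

C4-C3 forms and C4-C8 breaks, and you read both changes off `N[C:8](N)([C-:3]=[NH2+:7])[C:4](=O)O>>N[C:8](N)=[C:3]([C:4](=O)O)[NH2:7]`. The class of this step gathers steps that start from one molecule, drawn from a public data set and recomputed alike, in each of which, as here, a carbon-carbon bond forms, a carbon-carbon bond breaks, a carbon-carbon single bond becomes a double bond and a carbon-nitrogen double bond becomes a single bond. Of a structure only the changing bonds, and which of them have an atom in common, decide on membership; 10 non-hydrogen atoms is the largest member's size.

What are you looking at? The reactant is one small open-chain molecule, neutral overall, with two formal charges in its drawing. C8 is a saturated carbon with four neighbours: two amino groups, C3 and C4. C4 is the carbon of a carboxylic acid group, with its doubly bonded oxygen and its hydroxyl group. C3 carries the formal minus charge and bears no hydrogen; its neighbours are C8 and N7. N7 carries the formal plus charge, holds two hydrogens and is doubly bonded to C3.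

Which group changes its place? The carboxylic acid group does, passing from C8 to the neighbouring C3. At the saddle point, three of the four labelled atoms form a ring, and the fourth lies outside it.

What is new in the product? C3-C8 rises to a double bond and C3-N7 drops to a single bond. C3 now bears the carboxylic acid group and an amino group, C8 keeps its pair of amino groups on the new double bond, and the drawing has lost both formal charges.

On geometries from B3LYP-D3(BJ)/def2-SVP throughout: electronic energies in the gas phase, with barriers from the minimum at the reactant end of the path. At M06-2X/def2-TZVP this step's barrier is 19.4 kcal/mol, at ωB97M-V/def2-TZVP 21.0 kcal/mol: a move by +1.6 kcal/mol. Over 137 steps of the class, computed alike, that change has a median of +2.1 kcal/mol; its middle eight tenths run from +1.2 kcal/mol to +2.8 kcal/mol: this step lies inside that span. What to allow for on a next step of this class computed alike: 0.9 kcal/mol around the barrier at M06-2X/def2-TZVP with the class's median added, as in eight of ten or more of these steps. Left as it stands, this step's 19.4 kcal/mol at M06-2X/def2-TZVP lies 1.6 kcal/mol from its barrier at ωB97M-V/def2-TZVP; once the median is added the distance is 0.5 kcal/mol (the sum: 21.5 kcal/mol): within the allowance. This step is itself among the 137 steps counted.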